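Which bonds have to be made and broken on the way from left to right in `CC(=O)Oc1ccc[c:1](-[c:5]2[n:9][o:7][c:6](=O)[o:4]2)c1>>CC(=O)Oc1ccc[c:1]([N:9]=[C:5]=[O:4])c1.O=[C:6]=[O:7]`?

The step drawn here, read from left to right, is a loss of carbon dioxide from a dioxazolone to an isocyanate (the Lossen type).

One bond has to form, C1-N9, and three have to break: C1-C5, N9-O7 and C6-O4. Let us place those atoms on the left-hand structure. The five-membered ring runs C5, N9, O7, C6, O4 and closes from O4 back onto C5. C5 is the ring carbon that carries the aryl group, and the link to that group is C1-C5. C5 also shares the ring's carbon-nitrogen double bond with N9. N9 bears no hydrogen and has two ring neighbours, C5 and O7, and the bond to O7 is a nitrogen-oxygen single bond. O7 lies between N9 and C6, and O4 lies between C6 and C5, each as a ring oxygen with two single bonds. C6 is a carbonyl carbon: besides its two ring oxygens it carries a third oxygen, which has no label and lies outside the ring. C1 is a carbon of the benzene ring, and meta to it stands an acetoxy group, an ester joined to the benzene ring through its oxygen. That group and the benzene ring are drawn alike on both sides.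

On the right the five-membered ring is gone and there are two molecules. C1 now bears N9, and C5-O4 rises to a double bond, which gives the isocyanate chain of N9, C5 and O4. O7-C6 rises to a double bond as well, and C6 departs with O7 and the unlabelled oxygen as carbon dioxide.

Barriers from the reactant at its lowest located minimum, in electronic energy, in the gas phase, on geometries optimised at B3LYP-D3(BJ)/def2-SVP. From B3LYP-D3(BJ)/def2-SVP to ωB97M-V/def2-TZVP this step's barrier goes from 42.3 kcal/mol to 44.2 kcal/mol: by +1.9 kcal/mol. The 132 steps of its class computed alike show +3.4 kcal/mol in the median for that change, eight of ten between +2.7 kcal/mol and +4.7 kcal/mol: this step lies under the lower end of that span. What to allow for on a next step of this class computed alike: 1.3 kcal/mol around the barrier at B3LYP-D3(BJ)/def2-SVP with the class's median added, as in eight of ten or more of these steps. For this step the sum is 45.7 kcal/mol and the barrier at ωB97M-V/def2-TZVP 44.2 kcal/mol: 1.5 kcal/mol apart, outside the allowance.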